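What did the forecaster have to go on? Only the drawn structures, the list of bonds that change, and the method to be used; no geometry, no energy, no charge. The reactant is `CC(=O)C(C)(C)C(N)O` and the product is `CC(O)C(C)(C)C(N)=O`, and with labels the step is `CC(C)([C:6](C)=[O:2])[CH:5](N)[OH:3]>>CC(C)([CH:6](C)[OH:2])[C:5](N)=[O:3]`. Anyone can read the bookkeeping from that. H5 leaves C5 and ends on C6; H3 leaves O3 and ends on O2. C5-H5 breaks, C6-H5 forms, O3-H3 breaks, O2-H3 forms. C5-O3 rises to a double bond, and C6-O2 drops to a single bond. C5 and C6 are both joined to the same carbon, the one that carries two methyl groups, and C5 also carries the amino group. The reacting atoms close a ring of six at the saddle point.

What could be argued from that alone? The forecaster reasoned that H5 would travel as a hydride and H3 as a proton, both within one cyclic arrangement. It thought the amino group would help C5 to let the hydride go. Against this, the forecaster argued that the span between two carbons on one shared neighbour would be very short and the arrangement compressed, so the barrier should be costly even with the proton relay as partial relief. The forecaster assumed that the donor bond to H5 would have to stretch considerably before the ketone carbon could accept it. The proton was expected to trail the hydride slightly, with its bond to O3 stretched somewhat. The forecaster concluded that the transition state should be central.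

Which distances have to be known to test this? For the hydride, the starting point is a C5-H5 distance of 1.11 Å at the reactant end of the path, and the optimised saddle point has a C5-H5 distance of 1.61 Å at the transition state. The forecast of 1.35 Å for C5-H5 came out 0.26 Å too short. On the acceptor side the same structure shows a C6-H5 distance of 1.55 Å.

And the proton? It begins with an O3-H3 distance of 0.97 Å at the reactant end of the path and reaches an O3-H3 distance of 1.05 Å at the transition state. On this bond, the forecast of 1.15 Å for O3-H3 came out 0.10 Å too long, which counts as a hit. The receiving oxygen stands at an O2-H3 distance of 1.48 Å.

A distance says where an atom is; how much bonding remains is another question, and it needs a definition: charges are IAO charges and bond orders are Wiberg bond orders in the IAO basis, at B3LYP-D3(BJ)/def2-SVP. By that measure, C5-H5 has made 60% of its change in bond order at the transition state, and C6-H5 has made 44% of its change in bond order. For the two bonds to H3, O3-H3 has made 23% of its change in bond order, while O2-H3 has made 22% of its change in bond order. What about the sequence between the two transfers? Along the path O3-H3 lags behind C5-H5, and along the path O2-H3 lags behind C6-H5. The two oxygen ends can be asked about as well: along the path O3-H3 and O2-H3 change together. Is there any resting point between the transfers? In the calculation the path runs in one stage.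

Does H5 carry negative charge as it crosses? The computed charges are 0.10 e on H5 at the reactant end of the path and -0.10 e on H5 at the transition state. The carbon it leaves has 0.21 e on C5 at the reactant end of the path and 0.38 e on C5 at the transition state.

Where, then, does the saddle point lie between the two ends? Over all four bonds, the four forming and breaking bonds have made 37% of their change in bond order on average. The blind forecast that the transition state would be central does not hold: the saddle point is early.

The remaining question is how high the saddle point lies, and that needs a convention before any value: barriers are counted from the minimum at the reactant end of the path; unless something else is named they are given in electronic energy, in the gas phase, at ωB97M-V/def2-TZVP//B3LYP-D3(BJ)/def2-SVP. How much depends on the functional? The geometry's own method yields a 45.1 kcal/mol barrier in electronic energy above the minimum at the reactant end of the path at B3LYP-D3(BJ)/def2-SVP in the gas phase. A second functional on the same geometries returns a 51.2 kcal/mol barrier in electronic energy above the minimum at the reactant end of the path at M06-2X/def2-TZVP//B3LYP-D3(BJ)/def2-SVP in the gas phase. The two ends of the path are separated by a reaction energy of -13.2 kcal/mol in electronic energy between the minima at the two ends of the path at ωB97M-V/def2-TZVP//B3LYP-D3(BJ)/def2-SVP in the gas phase. The climb itself comes out as a 50.5 kcal/mol barrier in electronic energy above the minimum at the reactant end of the path at ωB97M-V/def2-TZVP//B3LYP-D3(BJ)/def2-SVP in the gas phase. On the height, the blind forecast of 38.0 kcal/mol for the barrier in electronic energy above the minimum at the reactant end of the path at ωB97M-V/def2-TZVP//B3LYP-D3(BJ)/def2-SVP in the gas phase came out 12.5 kcal/mol too low.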